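Which bonds have to be made and broken in `CC/[N:5]=[N+:7](\C)[N-:1]C(C)=O.C[CH:6]=[CH2:9]>>CC[N:5]1[N:7](C)[N:1](C(C)=O)[CH2:9][C@@H:6]1C`?

The step drawn here, read from left to right, is a 1,3-dipolar cycloaddition of an azimine to an alkene.

Two bonds have to be made, N5-C6 and N1-C9, and neither stands on the left-hand side of the drawing. No bond breaks outright: N5-N7 drops to a single bond, and C6-C9 drops to a single bond as well. Now take the left-hand side one molecule at a time. The azimine is an open chain of three nitrogens, N5, N7 and N1. N5 carries an ethyl group and is double-bonded to N7. N7 is the middle atom, with a methyl group and the formal positive charge. N1 carries an acetyl group and the formal negative charge. The alkene is propene: C6 bears a methyl group and one hydrogen, and C9 is the methylene end. On the right-hand side stands one neutral molecule, with no formal charges. Its ring has five atoms, N5, N7, N1, C9 and C6, joined by single bonds. C6 is a stereocentre in the product, bearing its methyl group and one hydrogen beside N5 and C9.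

Electronic energies in the gas phase are used throughout; the geometries come from B3LYP-D3(BJ)/def2-SVP and stay the same at both levels; reaction energies are differences between the separate, relaxed molecules of the two sides. This step's reaction energy is -49.0 kcal/mol at B3LYP-D3(BJ)/def2-SVP and -39.3 kcal/mol at B3LYP-D3(BJ)/def2-TZVP: a shift of +9.7 kcal/mol. Within the class, over 232 counted steps, the shift has a median of +10.0 kcal/mol, eight of ten from +8.5 kcal/mol to +11.5 kcal/mol; this step is among those counted and lies inside that span. As to a further step of the class, the estimate of the reaction energy at B3LYP-D3(BJ)/def2-TZVP is the value at B3LYP-D3(BJ)/def2-SVP plus 10.0 kcal/mol; 1.5 kcal/mol is the margin, that span's farthest reach from its median; it is the shift's spread that the margin measures: how near either level comes to the true value is another matter. For this step the rule yields -49.0 kcal/mol plus 10.0 kcal/mol, that is -39.0 kcal/mol; at B3LYP-D3(BJ)/def2-TZVP the calculation gives -39.3 kcal/mol; the difference, 0.3 kcal/mol, is inside the margin.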